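Here is a step, `C[C:7](c1cc(F)cc(F)c1)=[CH2:5].C[C:10](=[O:8])[O:2][OH:1]>>C[C@:7]1(c2cc(F)cc(F)c2)[CH2:5][O:1]1.C[C:10]([OH:8])=[O:2]`: how high is its barrier, and what does its transition state look like?

On seeing the structures, the forecaster thought that the methyl group on C7 should raise the electron density of the double bond. The forecaster reasoned that the two fluorine atoms on the ring would make the arene a poorer donor and slow the electrophilic attack.

Let us read the drawing carefully before we go on with that reasoning. As drawn, from left to right, this step is an epoxidation of an alkene by a peracid (the Prilezhaev reaction). Partner A is `[CH2:5]=[C:7](C)c1cc(F)cc(F)c1`, which bears C5 and C7, and partner B is `C[C:10](=[O:8])[O:2][OH:1]`, which bears O1, O2, O8, H1 and C10. In partner A the carbon C7 carries a methyl group and the difluorophenyl ring, and C5 is the methylene end of the double bond. In partner B the chain runs from C10 through O2 to O1, with H1 on O1 and with O8 as the carbonyl oxygen on C10. On the right of the arrow, C5-O1 and C7-O1 form, O1-O2 breaks, and C5-C7 drops to a single bond. Within partner B, O1-H1 breaks and H1-O8 forms, while C10-O8 drops to a single bond and O2-C10 rises to a double bond. One of the products holds a three-membered ring of two carbons and one oxygen.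

The forecaster concluded that the barrier above the complex of the two partners should carry the cost of those fluorine atoms. The forecaster expected the proton transfer to trail the oxygen transfer, with H1 still bonded to O1 and weakly associated with O8. It reasoned that the peroxide bond O1-O2 should be well on the way to breaking. The forecaster concluded that the transition state would be central, since the carbon-oxygen bonds should still be long and the proton should not yet have moved.

Now to the calculation. As computed, the path runs in one stage. Before we come to heights, note that unless something else is named, barriers are counted from the complex of the two partners and given in electronic energy, in the gas phase, at ωB97M-V/def2-TZVP//B3LYP-D3(BJ)/def2-SVP. On the geometries optimised at B3LYP-D3(BJ)/def2-SVP, the saddle point's and those of the minima on both sides, the barrier in electronic energy above the complex of the two partners in the gas phase comes to 21.3 kcal/mol at B3LYP-D3(BJ)/def2-SVP, 33.5 kcal/mol at M06-2X/6-311+G(d,p), 33.9 kcal/mol at M06-2X/6-31G(d), 29.1 kcal/mol at ωB97X-D/def2-TZVP and 30.8 kcal/mol at ωB97M-V/def2-TZVP. The blind forecast of 16.0 kcal/mol for the barrier in electronic energy above the complex of the two partners at ωB97M-V/def2-TZVP//B3LYP-D3(BJ)/def2-SVP in the gas phase proved 14.8 kcal/mol too low. Beyond the saddle point the step ends with a -53.4 kcal/mol reaction energy between the minima at the two ends of the path, in electronic energy at ωB97M-V/def2-TZVP//B3LYP-D3(BJ)/def2-SVP in the gas phase.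

What does the climb cost each molecule? The electronic distortion energy of partner A at B3LYP-D3(BJ)/def2-SVP in the gas phase, 2.1 kcal/mol, is smaller than that of partner B, 26.2 kcal/mol. Set against that stands an electronic interaction energy of -16.9 kcal/mol between the two distorted partners at the transition state at B3LYP-D3(BJ)/def2-SVP in the gas phase. And the frontier orbitals? Partner A brings the HOMO of partner A at -6.6 eV at B3LYP-D3(BJ)/def2-SVP, and partner B brings the LUMO of partner B at -0.4 eV at B3LYP-D3(BJ)/def2-SVP. The gap from the HOMO of partner A to the LUMO of partner B at B3LYP-D3(BJ)/def2-SVP, 6.2 eV, and the gap from the HOMO of partner B to the LUMO of partner A at B3LYP-D3(BJ)/def2-SVP, 6.4 eV, are about the same.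

Now let us look at the geometry of the saddle point, beginning with the peroxide bond. The path starts with an O1-O2 distance of 1.43 Å at the reactant end of the path and reaches an O1-O2 distance of 1.83 Å at the transition state. The forecast of 1.85 Å for O1-O2 proved 0.02 Å too long, which counts as a hit. For the bond from O1 to its hydrogen, the path has an O1-H1 distance of 0.99 Å at the reactant end of the path and then an O1-H1 distance of 1.01 Å at the transition state. The forecast of 1.05 Å for O1-H1 proved 0.04 Å too long, which counts as a hit. Partner A meets O1 at two carbons, and C5-O1 at the transition state, 1.94 Å, is shorter than C7-O1, 2.30 Å. Across to the carbonyl oxygen stands an H1-O8 distance of 1.65 Å at the transition state. The finished bonds show a C5-O1 distance of 1.44 Å at the product end of the path, a C7-O1 distance of 1.44 Å and an H1-O8 distance of 0.99 Å.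

How far have the bonds come? The bond orders are of Wiberg's kind, in the IAO basis and the charges are IAO charges, at B3LYP-D3(BJ)/def2-SVP. The bond order of C7-O1 at the transition state, 0.19, is smaller than that of C5-O1, 0.39, and the bond order of O1-H1 at the transition state, 0.72, is larger than that of O1-O2, 0.51. Around them the transition state has C5-C7 with a bond order of 1.46 at the transition state, O2-C10 with a bond order of 1.31 and C10-O8 with a bond order of 1.59.

Electrons move along the way as well. Partner A has given up 0.32 e of charge at the transition state, and partner B has taken up 0.32 e of charge at the transition state. On partner A, the atom C5 carries -0.30 e on C5 at the reactant end of the path and then -0.18 e on C5 at the transition state. On partner B, the atom O2 carries -0.16 e on O2 at the reactant end of the path and then -0.33 e on O2 at the transition state.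

Finally, let us count each bond against its own whole change. O1-O2 stands at 47% of its change in bond order, and C5-O1 stands at 42% of its change in bond order. C7-O1 stands at 21% of its change in bond order. For the hydrogen, H1-O8 stands at 11% of its change in bond order, and O1-H1 stands at 9% of its change in bond order. Along the path H1-O8 and O1-H1 change together. Stepping back, the several forming and breaking bonds have made 26% of their change in bond order on average at the transition state, with a synchronicity of 0.64 at the transition state. The blind forecast that the transition state would be central does not hold: this is an early transition state.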